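The forecaster could see no number from the calculation; it could see the structures, the bonds that change, the level and the medium. The reaction is drawn as `CCOC(=O)[C@@H:5]([CH:8]=[CH2:7])[O:4][C:6](C(Cl)(Cl)Cl)=[NH:1]>>CCOC(=O)/[CH:5]=[CH:8]\[CH2:7][NH:1][C:6](C(Cl)(Cl)Cl)=[O:4]`.

The step drawn here, read from left to right, is a [3,3]-sigmatropic rearrangement of an allylic imidate to an amide (the Overman type).

What do the structures show? C5 carries the ester group, O4 and the alkene C8-C7, with C7 at its end. O4 is bonded to C6, and C6 carries the trichloromethyl group and a double bond to N1. N1 and C7 therefore lie at the two ends of a chain of six atoms: N1, C6, O4, C5, C8, C7. On going to the product, N1-C7 forms and O4-C5 breaks. C6-O4 rises to a double bond, and so does C5-C8, while N1-C6 and C8-C7 each drop to a single bond. The product alkene C5-C8 carries the ester group and is drawn as the cis isomer. At the transition state these six atoms form a ring, in the chair form.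

How high should the climb be? From the structures one would expect the conjugation of the new C5-C8 alkene with the ester group to lower the barrier somewhat. The forecaster reasoned that the cis alkene would put the ester group on C5 in a pseudo-axial seat in the chair, and it expected that to push the barrier up. The forecaster thought the trichloromethyl group would make N1 a weaker nucleophile and would also weaken O4-C5, and it judged that these effects would roughly offset. The forecaster concluded that the step would be a thermally accessible but slow rearrangement.

What should the transition state look like? The forecaster thought that the ester group on C5 would discourage strong ionic character. It expected the transition state to stay fairly balanced. The forecaster reasoned that O4-C5 and N1-C7 would be stretched to a similar fractional degree, so that the transition state would be central.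

Now the energies of the step. Energies are given in electronic energy at B3LYP-D3(BJ)/def2-SVP in the gas phase, unless something else is named, and a barrier is counted from the reactant at its lowest located minimum. Between the two ends of the step the calculation places a reaction energy of -27.2 kcal/mol in electronic energy between the separate, relaxed molecules of the two sides at B3LYP-D3(BJ)/def2-SVP in the gas phase. The path has a single stage, and its saddle point has a single imaginary frequency of 426i cm-1. The climb to that saddle point comes out as a 30.0 kcal/mol barrier in electronic energy above the reactant at its lowest located minimum at B3LYP-D3(BJ)/def2-SVP in the gas phase. The blind forecast of 27.0 kcal/mol for the barrier in electronic energy above the reactant at its lowest located minimum at B3LYP-D3(BJ)/def2-SVP in the gas phase came out 3.0 kcal/mol too low.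

Where does the forming bond stand at the saddle point? On this path it ends at N1-C7 at 1.45 Å at the product end of the path, and the optimised structure has N1-C7 at 2.26 Å at the transition state. The forecast of 2.25 Å for N1-C7 came out 0.01 Å too short, which counts as a hit.

And the breaking bond? The path starts from O4-C5 at 1.42 Å at the reactant end of the path and passes through O4-C5 at 1.90 Å at the transition state. The forecast of 2.05 Å for O4-C5 came out 0.15 Å too long, which counts as a hit. Even so, N1-C7 is stretched by a larger fraction than O4-C5, whereas the forecaster had expected a similar stretch in the two.

How far has each bond come in electronic terms? Charges are IAO charges and bond orders are Wiberg bond orders in the IAO basis. Among the atoms of the ring, the calculation has O4 with a charge of -0.32 e at the reactant end of the path beside O4 with a charge of -0.42 e at the transition state. At the alkene end stands C7 with a charge of -0.29 e at the reactant end of the path, beside C7 with a charge of -0.15 e at the transition state. Of the bonds on their way to a double bond, the saddle point has a bond order of 1.33 for C6-O4 and a bond order of 1.33 for C5-C8. Of those on their way to a single bond, it has a bond order of 1.62 for N1-C6 and a bond order of 1.56 for C8-C7. The two bonds drawn as forming and breaking show a bond order of 0.26 for N1-C7 and a bond order of 0.42 for O4-C5. In terms of progress, N1-C7 stands at 26% of its change in bond order, and O4-C5 stands at 54% of its change in bond order. On average the two forming and breaking bonds stand at 40% of their change in bond order. The blind forecast that the transition state would be central does not hold: this is an early transition state.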